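Look at the reacting atoms in `CC[S@:3]([CH2:5][CH:4]=[CH2:1])=[N:7]C(C)=O>>CC[S:3][N:7](C(C)=O)[CH2:1][CH:4]=[CH2:5]`: S3 carries an ethyl group and an allyl chain, joined through its methylene carbon C5, and is drawn double-bonded to N7, which carries an acetyl group. As drawn, from left to right, this step is a [2,3] rearrangement of an allyl sulfilimine to an N-allyl sulfenamide. The chain runs from C5 to C4, which bears one hydrogen, and on to the terminal methylene C1, with the drawn double bond between C4 and C1. S3 is drawn as a stereocentre. The C5-S3 bond breaks and the C1-N7 bond forms. C1-C4 drops to a single bond and C4-C5 rises to a double bond. In the product, `[CH2:5]=[CH:4][CH2:1][N:7]([S:3]CC)C(C)=O`, N7 bears three single bonds, to S3, to C1 and to the acetyl carbon, and S3 bears the ethyl group and N7 alone; C5 is now the terminal methylene, and the sulfur-nitrogen bond is drawn single. Geometries from B3LYP-D3(BJ)/def2-SVP; on them electronic energies in the gas phase, barriers from the reactant at its lowest located minimum. Between B3LYP/def2-SVP and B3LYP-D3(BJ)/def2-SVP this step's barrier moves by -1.1 kcal/mol: from 15.6 kcal/mol to 14.5 kcal/mol. In its class the 70 steps computed alike have a median move of -2.0 kcal/mol; between -3.3 kcal/mol and -0.8 kcal/mol fall eight of ten moves: this step lies inside that span. On a next step computed alike the B3LYP/def2-SVP barrier and the class's median together estimate the barrier that B3LYP-D3(BJ)/def2-SVP would give, allowance 1.3 kcal/mol: no fewer than eight of ten counted steps lay within the allowance. Before anything is added, this step's two barriers stand 1.1 kcal/mol apart; adding the median gives 13.6 kcal/mol and leaves 0.9 kcal/mol: within the allowance. This step belongs to the 70 steps counted. With the geometries unchanged, a better level, ωB97M-V/def2-TZVP, gives this step a barrier of 24.7 kcal/mol.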